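`COC(OC)/[CH:7]=[CH:6]/[CH2:9][N+:5](C)(C)[O-:3]>>COC(OC)[C@@H:7]([CH:6]=[CH2:9])[O:3][N:5](C)C`

`C[N+:5](C)([O-:3])[CH2:9]/[CH:6]=[CH:7]/c1cccc(F)c1>>C[N:5](C)[O:3][C@@H:7](c1cccc(F)c1)[CH:6]=[CH2:9]`

One class holds both reactions shown: taken from left to right as drawn, either one is a [2,3]-Meisenheimer rearrangement of an allylic amine oxide.

One group separates the two reactions: on C7 the dimethoxymethyl member carries a dimethoxymethyl group, the 3-fluorophenyl member a 3-fluorophenyl group. On the left-hand side of each stands an amine oxide: N5 bears a positive formal charge, two methyl groups, the negatively charged O3 and the methylene carbon C9, and C9 is joined to C6, which is linked by a trans double bond to C7. On the right-hand side stands an uncharged isomer in which O3 bridges the dimethylamino nitrogen N5 and C7, and C7 carries a vinyl group made up of C6 and C9. The bond changes are the same in both reactions. The C7-O3 bond is new on the right-hand side, and the C9-N5 bond is lost. C6-C9 rises to a double bond, and C7-C6 drops to a single bond. The changed group sits on C7, an atom whose bonds change, on both sides: on the left-hand side C7 is an alkene carbon, on the right-hand side a stereocentre bearing O3, C6 and hydrogen besides the group. In the dimethoxymethyl member C7 is bonded to the acetal carbon, which holds the two methoxy groups; in the 3-fluorophenyl member it is bonded to a ring carbon, with the fluorine meta to that carbon.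

Gas phase and electronic energy are common to the four reaction energies; lower means further towards the negative; at 1.0 kcal/mol or less apart, two reaction energies are too close to call; at neither level is a structure relaxed again: reactants and products stand as optimised at B3LYP-D3(BJ)/def2-SVP; one definition serves both members: right-hand side less left-hand side, taken between the reactant and the product, each at its lowest located minimum.

At B3LYP/def2-SVP the reaction energy of the dimethoxymethyl member is -18.6 kcal/mol and that of the 3-fluorophenyl member -13.8 kcal/mol; the difference comes to 4.8 kcal/mol, and the lower value belongs to the dimethoxymethyl member.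

At B3LYP-D3(BJ)/def2-SVP the dimethoxymethyl member shows a reaction energy of -16.9 kcal/mol, the 3-fluorophenyl member one of -12.6 kcal/mol, so that the dimethoxymethyl member lies 4.3 kcal/mol lower.

The difference, the 3-fluorophenyl member's reaction energy less the dimethoxymethyl member's, is what a formal exchange would cost or give: the 3-fluorophenyl member's reaction forwards together with the dimethoxymethyl member's backwards.

As the level changes, the dimethoxymethyl member's reaction energy shifts by +1.7 kcal/mol, the 3-fluorophenyl member's by +1.2 kcal/mol; the difference reads +4.8 kcal/mol at B3LYP/def2-SVP and +4.3 kcal/mol at B3LYP-D3(BJ)/def2-SVP and so changes by 0.5 kcal/mol.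

From 81 reactions of this class 128 pairs were formed and counted: a pair's difference changes by a median of 0.6 kcal/mol, against 2.2 kcal/mol for a reaction energy alone, both as sizes; in eight pairs out of ten the change is 1.2 kcal/mol or less; of 86 pairs with a lower member at B3LYP/def2-SVP, that member is still the lower at B3LYP-D3(BJ)/def2-SVP in 72, the other one in none, and the call is too close in 14; the pairs counted for the class include this pair.

For one more pair from the class, the difference at B3LYP-D3(BJ)/def2-SVP can be put equal to the one at B3LYP/def2-SVP, a rule that is off by 1.2 kcal/mol or less eight times out of ten; in 72 of the 86 ranked pairs the lower member stays the same; single reaction energies are shifted at least twice as much, 2.2 kcal/mol against 0.6 kcal/mol in the median; the counts compare one setting with the other and give no verdict on either level.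

Carried over unchanged, this pair's difference would be off by 0.5 kcal/mol, within the 1.2 kcal/mol allowed; the dimethoxymethyl member stays the lower member, at B3LYP/def2-SVP and at B3LYP-D3(BJ)/def2-SVP.

How often such an estimate holds was counted on some computed cases of the class; for further cases it may hold less often.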